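Straight off the drawing, what sits at the reacting atoms: `NC(=O)[C:9]1([CH:4]=O)[CH2:3][CH2:5]1>>NC(=O)[C:9]([CH2:3][CH:4]=O)=[CH2:5]` has C9 as a quaternary ring carbon carrying an amide group and a formyl group, and the formyl carbon is C4. A class here gathers steps in which the same bonds change; in this step a carbon-carbon bond forms, two carbon-carbon bonds break and a carbon-carbon single bond becomes a double bond; its fellow members are steps that start from one molecule, from two public data sets, recomputed here. For the class it counts which bonds change and which of them share an atom, nothing else in the molecule; no member has more than 10 non-hydrogen atoms.

The reactant is a cyclopropane with C9, C3 and C5 as its three ring atoms. C3 and C5 are both methylene carbons, each bonded to C9 and to the other. C4 bears one hydrogen and a double-bonded oxygen. The amide group is a primary one, with its carbonyl carbon attached directly to C9 and two hydrogens on its nitrogen. All the bonds that change run among four carbons: C3, C4, C5 and C9. C3-C4 forms. C9-C4 breaks, and C3-C5 breaks as well, which opens the three-membered ring. C9-C5 rises to a double bond. At the saddle point the reacting atoms C3, C4, C9 and C5 form a ring of four atoms. The product is an open chain: C3 now bears the formyl group, and C5 is a terminal methylene on C9.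

In this class one molecule passes through the saddle point; its barriers here are measured from the minimum at the reactant end of the path, at B3LYP-D3(BJ)/def2-SVP, gas phase, on that level's own geometries and harmonic frequencies. The zero-point energy is the vibrational energy left at absolute zero; the saddle point's share less the starting point's is added to the electronic barrier. With zero-point energy the barrier of this step reads 75.8 kcal/mol, in electronic energy 78.4 kcal/mol: they differ by the correction, -2.6 kcal/mol. Over 406 counted steps of the class: a median correction of -2.8 kcal/mol, -3.8 kcal/mol to -2.0 kcal/mol for four in five; this step's correction lies inside that range. With only the electronic barrier of a further step in hand: take off 2.8 kcal/mol, keep 1.0 kcal/mol as margin; at least four of five counted steps lay inside. For this step the median correction gives 75.6 kcal/mol, the computed barrier 75.8 kcal/mol: a gap of 0.2 kcal/mol, inside the margin.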